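Starting from `CC[C:5](/[CH:1]=[N:6]/c1ccc(C(=O)OC)cc1)=[N+:8]=[N-:9]>>CC[c:5]1[cH:1][n:6](-c2ccc(C(=O)OC)cc2)[n:9][n:8]1`, which bonds have to be made and broken, and what becomes of N6 and N9 on the way?

As drawn, from left to right, this step is a ring closure of an alpha-diazoimine to a 1,2,3-triazole.

One bond has to be made, N6-N9, which joins the end of the diazo group to the imine nitrogen, and none has to be broken outright. Let us take the two sides in turn.

The left side is an open chain attached to a benzene ring. The carbon C5 carries an ethyl group and the diazo group, in which C5 is doubly bonded to N8 and N8 is doubly bonded to N9. N8 bears a formal positive charge, and N9, the end of the group, bears a formal negative charge. C5 is also bonded to C1, which carries one hydrogen and is doubly bonded to the imine nitrogen N6. N6 carries the benzene ring, and that ring has a methyl ester group para to N6.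

The right side has two rings, the same benzene ring and a new five-membered triazole ring, and it is drawn with no formal charges. Going round the new ring, the atoms are C5, C1, N6, N9 and N8: two carbons, then three nitrogens side by side. N6 is the one ring nitrogen with a group on it, while N8 and N9 carry none. With the triazole drawn in localised bonds, C1-C5 rises to a double bond, and N6-C1 and C5-N8 each drop to a single bond.

The energies are electronic, in the gas phase; one set of geometries, optimised at B3LYP-D3(BJ)/def2-SVP, serves both levels; by reaction energy is meant the difference between the minima at the two ends of the path.

This step's reaction energy is -19.0 kcal/mol at B3LYP/def2-SVP and -19.8 kcal/mol at B3LYP-D3(BJ)/def2-SVP: a shift of -0.8 kcal/mol.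

In this class, with 39 steps counted, the shift has a median of -0.9 kcal/mol, eight of ten from -1.2 kcal/mol to -0.8 kcal/mol; this step is not among those counted; it lies at the upper end of that span.

For a further step of this class, take 0.9 kcal/mol off the value at B3LYP/def2-SVP, and the result estimates that step's reaction energy at B3LYP-D3(BJ)/def2-SVP, give or take 0.3 kcal/mol, as far as that span reaches from the median; what the margin covers is the shift's spread among the counted steps, not the error of either level.

This step by the rule: -19.0 kcal/mol less 0.9 kcal/mol comes to -19.9 kcal/mol; the calculation at B3LYP-D3(BJ)/def2-SVP has -19.8 kcal/mol; the two values lie 0.1 kcal/mol apart, inside the margin; if the 0.9 kcal/mol is left out, the gap comes to 0.8 kcal/mol.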